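The bonds to make and break in `CC[C:8](=[O:6])[C:9](C)(C)[B:1](C)C>>CC[C:8]([O:6][B:1](C)C)=[C:9](C)C` are plain to read: B1-O6 forms and B1-C9 breaks. As drawn, from left to right, this step is a 1,3-shift of boron from carbon to oxygen in an alpha-boryl ketone. The reactant is a ketone: C8 is the carbonyl carbon, double-bonded to O6, and it carries an ethyl group and C9. C9 has no hydrogen; it carries two methyl groups, and its fourth bond goes to B1. B1 has three bonds in the drawing, to C9 and to two methyl groups, and no atom on either side carries a formal charge. C9, C8 and O6 form the three-atom chain along which the boron shifts. C9-C8 rises to a double bond and C8-O6 drops to a single bond. In the product, B1 bears O6 and two methyl groups, O6 links B1 to C8, and C9 is an alkene carbon bearing two methyl groups. Both barriers are electronic energies in the gas phase, counted from the reactant at its lowest located minimum, on geometries from B3LYP-D3(BJ)/def2-SVP. This step's barrier is 10.4 kcal/mol at B3LYP-D3(BJ)/def2-SVP and 9.7 kcal/mol at ωB97M-V/def2-TZVP: it moves by -0.7 kcal/mol. In its class the 88 steps computed alike have a median move of -1.7 kcal/mol; eight of ten of those steps lie between -2.7 kcal/mol and -0.8 kcal/mol: this step lies over the upper end of that span. For a next step computed alike, put the ωB97M-V/def2-TZVP barrier at the B3LYP-D3(BJ)/def2-SVP barrier plus the class's median, allowance 1.0 kcal/mol: no fewer than eight of ten counted steps lay within the allowance. If nothing is added, this step's barrier at B3LYP-D3(BJ)/def2-SVP is 0.7 kcal/mol off the one at ωB97M-V/def2-TZVP; once the median is added the distance is 1.0 kcal/mol (the sum: 8.7 kcal/mol): within the allowance; here the barrier at B3LYP-D3(BJ)/def2-SVP taken as it is lies nearer than the sum; the allowance is the greater distance from the median to an end of the span, so a step past the end nearer the median may still lie within it. The 88 steps counted do not include this step.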